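`C[C:8]1=[CH:9][CH2:3][S:6](=O)(=O)[CH2:5][CH:1]=[C:7]1C(=O)C(F)(F)F>>C/[C:8]([CH:9]=[CH2:3])=[C:7](\C(=O)C(F)(F)F)[CH:1]=[CH2:5].O=[S:6]=O`

`C[C:8]1=[CH:9][CH2:3][S:6](=O)(=O)[CH2:5][CH:1]=[C:7]1C#N>>C/[C:8]([CH:9]=[CH2:3])=[C:7](\C#N)[CH:1]=[CH2:5].O=[S:6]=O`

The pair shown is made of two reactions of a single class: from left to right as drawn, a cheletropic loss of sulfur dioxide from a 2,7-dihydrothiepine 1,1-dioxide to a hexa-1,3,5-triene whose middle double bond is cis along the chain each time.

Note to self: same skeleton both times. In the trifluoroacetyl member and the cyano member alike, the left-hand side is one molecule, a seven-membered ring of C1, C5, S6, C3, C9, C8 and C7, with two oxygens on S6, a methyl group on C8, and ring double bonds at C9-C8 and C7-C1. The right-hand side of each holds two molecules: sulfur dioxide, built from S6 and its two oxygens, and an open chain of six carbons running C3, C9, C8, C7, C1, C5.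

Two bonds break, the same two in both members: C3-S6 and C5-S6. That opens the ring, and S6 has no bond to carbon on the right. Along the chain, C3-C9 rises to a double bond, C1-C5 rises to a double bond and C8-C7 rises to a double bond. C9-C8 drops to a single bond, and C7-C1 drops to a single bond.

The one changed group is the substituent on C7: a trifluoroacetyl group in the trifluoroacetyl member, a cyano group in the cyano member. It sits on C7 on both sides, so it is attached directly to an atom whose bonds to C1 and C8 change. C7 carries neither broken bond: from it, C5 is two bonds along the ring through C1, and C3 is three bonds along through C8 and C9.

The level B3LYP-D3(BJ)/def2-SVP and electronic energy are common to the four reaction energies; structures are not part of the comparison: reactants and products are the gas-phase ones in both media; right-hand side less left-hand side, taken between the separate, relaxed molecules of the two sides: that is either member's reaction energy; lower means more negative or less positive, and a lower member is named only where the two differ by more than 1.0 kcal/mol.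

The trifluoroacetyl member's reaction energy in the gas phase amounts to 17.4 kcal/mol, the cyano member's to 10.4 kcal/mol; the difference comes to 7.0 kcal/mol, and the lower value belongs to the cyano member.

In a conductor-like polarizable continuum model of acetonitrile, 20.6 kcal/mol is computed as the reaction energy of the trifluoroacetyl member, 13.3 kcal/mol as that of the cyano member; the cyano member's reaction energy is the lower of the two, by 7.3 kcal/mol.

The difference, the cyano member's reaction energy less the trifluoroacetyl member's, is itself a reaction energy: that of a formal exchange, the cyano member's reaction run forwards and the trifluoroacetyl member's run backwards.

Putting the conductor-like model of acetonitrile in place of the gas phase shifts the trifluoroacetyl member's reaction energy by +3.2 kcal/mol and the cyano member's by +2.9 kcal/mol; that takes the difference from -7.0 kcal/mol to -7.3 kcal/mol: a change of 0.3 kcal/mol.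

From 92 reactions of this class 128 pairs were formed and counted: one reaction energy shifts by 3.0 kcal/mol and a pair's difference by 0.4 kcal/mol (median sizes); in eight pairs out of ten the difference changes by 0.7 kcal/mol at most; ranking is possible in the gas phase for 82 pairs: in the conductor-like model of acetonitrile the ranking comes out the same in 70, opposite in none, too close to call in 12; this pair was itself counted.

On a further pair from this class, carry the difference in the gas phase over unchanged; eight times out of ten the difference in the conductor-like model of acetonitrile lies within 0.7 kcal/mol of that; in 70 of the 82 ranked pairs the lower member stays the same; for a single reaction energy the median shift is 3.0 kcal/mol, two times the difference's 0.4 kcal/mol or more; the 0.7 kcal/mol reflects how the differences scatter, not how accurate the continuum model is.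

Held against that rule, this pair's difference changes by 0.3 kcal/mol, within the rule's 0.7 kcal/mol; and the cyano member keeps the lower reaction energy from the gas phase to the conductor-like model of acetonitrile.

How often such an estimate holds was counted on some computed cases of the class; for further cases it may hold less often.

On the same geometries the more reliable ωB97M-V/def2-TZVP gives gas-phase reaction energies of +25.1 kcal/mol for the trifluoroacetyl member and +18.4 kcal/mol for the cyano member.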